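Start with what the drawn structures show. In `[CH3:4][N:6]=[CH2:1]` the nitrogen N6 carries a methyl group at C4, one of whose hydrogens is H4, and is doubly bonded to the methylene carbon C1. In `N[N:8]=[CH2:3]` the nitrogen N8 bears an amino group and is doubly bonded to the methylene carbon C3. The product `N[N:8]([CH3:3])[CH2:1][N:6]=[CH2:4]` has N8 joined to C1 and the former H4 sitting on C3.

What has to happen to get there? N8-C1 forms and C3-H4 forms, while C4-H4 breaks. C4-N6 rises to a double bond, C1-N6 drops to a single bond, and C3-N8 drops to a single bond. At the saddle point the reacting atoms form a ring of six atoms: C1, N6, C4, H4, C3 and N8.

How high is the climb to that ring? Before any answer means anything, one must know how the energies are counted: barriers are counted from the separated molecules; unless something else is named they are given in electronic energy, in the gas phase, at B3LYP-D3(BJ)/def2-SVP. The saddle point and the minima on both sides were optimised at B3LYP-D3(BJ)/def2-SVP, and there the calculation gives a barrier of 34.0 kcal/mol in electronic energy above the separated molecules at B3LYP-D3(BJ)/def2-SVP in the gas phase.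

How firmly does that number stand once the level is changed and the structures are kept? Take the closest relative by name to begin with. A single point gives a barrier of 39.6 kcal/mol in electronic energy above the separated molecules at B3LYP/def2-SVP//B3LYP-D3(BJ)/def2-SVP in the gas phase. As a difference, going from B3LYP-D3(BJ)/def2-SVP to B3LYP/def2-SVP//B3LYP-D3(BJ)/def2-SVP, in electronic energy in the gas phase, raises the barrier, counted from the separated molecules, by 5.5 kcal/mol.

And what does a level with another name and another basis set say of the same step? There the calculation gives a barrier of 42.8 kcal/mol in electronic energy above the separated molecules at ωB97M-V/def2-TZVP//B3LYP-D3(BJ)/def2-SVP in the gas phase. Against the geometry's own level, going from B3LYP-D3(BJ)/def2-SVP to ωB97M-V/def2-TZVP//B3LYP-D3(BJ)/def2-SVP, in electronic energy in the gas phase, raises the barrier, counted from the separated molecules, by 8.7 kcal/mol.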